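`C[c:8]1[n:3][cH:7][cH:5][n:9][n:1]1.C[C:4](C)=[CH2:2]>>C[C@:8]12[N:3]=[CH:7][C@H:5]([N:9]=[N:1]1)[C:4](C)(C)[CH2:2]2`

`C[c:8]1[n:3][cH:7][cH:5][n:9][n:1]1.C[C:4](CO)=[CH2:2]>>C[C@:8]12[N:3]=[CH:7][C@H:5]([N:9]=[N:1]1)[C@@:4](C)(CO)[CH2:2]2`

Taken from left to right as drawn, each of the two reactions is a Diels-Alder reaction of an azine with an alkene or allene.

One group separates the two structures: where the methyl member has a second methyl group on C4 of the alkene, the hydroxymethyl member has a hydroxymethyl group. On the left-hand side of each reaction stand two molecules. One is a six-membered ring of three carbons and three nitrogens, N1, N3 and N9, with a methyl group on C8. The other is the alkene, its double bond running between the methylene end C2 and C4. On the right-hand side stands one molecule, a bridged bicycle with C8 and C5 as its bridgeheads, joined by three bridges of two atoms each: N1-N9, N3-C7 and C2-C4. In both reactions the right-hand side has two bonds that the left-hand side lacks, C8-C2 and C5-C4, and no link between two atoms is gone. C2-C4, C8-N1, C8-N3, N9-C5 and C7-C5 each drop to a single bond; N1-N9 and N3-C7 each rise to a double bond. The changed group sits directly on C4, an atom whose bonds change, on both sides: on the left on a carbon of the double bond, on the right on a ring carbon joined to C5 and C2. In the hydroxymethyl member the oxygen stands one carbon away from C4.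

Both reaction energies are defined alike: the difference between the separate, relaxed molecules of the two sides, with the left-hand side subtracted; structures are not part of the comparison: reactants and products are those of B3LYP-D3(BJ)/def2-SVP, and so are the harmonic frequencies; two reaction energies within 1.0 kcal/mol of each other are too close to call; otherwise the more negative one is named as the lower; the reaction energies compared come from the single level B3LYP-D3(BJ)/def2-SVP, for the gas phase; in the free energies the temperature is 298.15 K and each molecule is an ideal gas at 1 atm; a product that is one molecule has less free motion than the two reactants had, and only the free energy counts that loss of entropy.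

In electronic energy, -12.5 kcal/mol is computed as the reaction energy of the methyl member, -13.7 kcal/mol as that of the hydroxymethyl member; the hydroxymethyl member's reaction energy is the lower of the two, by 1.2 kcal/mol.

In free energy the reaction energy of the methyl member is 6.3 kcal/mol and that of the hydroxymethyl member 5.4 kcal/mol; the two differ by 0.9 kcal/mol: too close to call.

Subtracting the methyl member's reaction energy from the hydroxymethyl member's gives the energy of a formal exchange: the hydroxymethyl member's reaction forwards, the methyl member's backwards.

From electronic energy to free energy, +18.8 kcal/mol is the shift of the methyl member's reaction energy and +19.1 kcal/mol that of the hydroxymethyl member's; the difference reads -1.2 kcal/mol in electronic energy and -0.9 kcal/mol in free energy and so changes by 0.3 kcal/mol.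

From 277 reactions of this class 319 pairs were formed and counted: one reaction energy shifts by 18.9 kcal/mol and a pair's difference by 0.6 kcal/mol (median sizes); in eight pairs out of ten the difference changes by 1.1 kcal/mol at most; a lower member can be named in electronic energy in 233 pairs: in free energy the same member is lower in 213, the other in none, and the call is too close in 20; the pairs counted for the class include this pair.

In the case of one more pair from this class, take the difference as it stands in electronic energy and use that value in free energy: eight pairs out of ten stay within 1.1 kcal/mol; in 213 of the 233 ranked pairs the lower member stays the same; a difference changes by 0.6 kcal/mol in the median, a reaction energy on its own shifts by 18.9 kcal/mol: at least twice as much; the 1.1 kcal/mol reflects how the differences scatter, not how accurate the harmonic treatment is.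

This pair: a change of 0.3 kcal/mol in the difference, within the 1.1 kcal/mol that covers eight pairs in ten; in electronic energy the lower reaction energy belongs to the hydroxymethyl member; in free energy the call is too close.

How often such an estimate holds was counted on some computed cases of the class; for further cases it may hold less often.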